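`[BH3-:5][NH3+:4].N#CC[N:9]=[CH2:6]>>[BH2:5][NH2:4].N#CC[NH:9][CH3:6]`

`[BH3-:5][NH3+:4].Clc1cccc([N:9]=[CH2:6])c1>>[BH2:5][NH2:4].Clc1cccc([NH:9][CH3:6])c1`

The two reactions drawn here belong to one class: read from left to right, each is a transfer of two hydrogens from an amine borane to an imine.

Same in both reactions: the hydrogen source is the amine borane, with B5 bonded to N4, a formal negative charge on B5 and a formal positive charge on N4. The hydrogen acceptor is an imine whose methylene carbon C6 is double-bonded to N9. H4 sits on N4 and H5 sits on B5. H4-N4 breaks and H4-N9 forms. B5-H5 breaks and H5-C6 forms. C6-N9 drops to a single bond. As drawn, B5 and N4 stay joined by a single line, and their formal charges are gone on the product side.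

The one thing changed is the group on N9, an atom that picks up a new bond. In the cyanomethyl member, N9 carries a methylene carbon that bears a cyano group, which puts the cyano carbon two bonds from N9. In the 3-chlorophenyl member, N9 is bonded directly to a phenyl ring, with the chlorine meta to the ring carbon attached to N9.

Products: both members give aminoborane, with B5 and N4 neutral and two hydrogens left on each. The other product is a secondary amine: N9 now has the former H4, a methyl group made of C6 and the former H5, and the group it started with.

Both members' barriers are counted from the separated molecules; a gap is called only where it is larger than 1.0 kcal/mol; one set of geometries, from B3LYP-D3(BJ)/def2-SVP, serves both levels; the numbers compared are electronic energies in the gas phase.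

The barriers at M06-2X/def2-TZVP are 5.3 kcal/mol for the cyanomethyl member and 7.0 kcal/mol for the 3-chlorophenyl member, a gap of 1.7 kcal/mol with the cyanomethyl member as the lower.

For the cyanomethyl member the barrier at ωB97M-V/def2-TZVP is 7.7 kcal/mol, for the 3-chlorophenyl member it is 9.1 kcal/mol, a gap of 1.4 kcal/mol with the cyanomethyl member as the lower.

From M06-2X/def2-TZVP to ωB97M-V/def2-TZVP the cyanomethyl member's barrier moves by +2.4 kcal/mol and the 3-chlorophenyl member's by +2.1 kcal/mol: the gap (the 3-chlorophenyl member's barrier less the cyanomethyl member's) goes from +1.7 kcal/mol to +1.4 kcal/mol and so moves by 0.3 kcal/mol.

Among 148 counted pairs that 122 reactions of the class form, a single barrier moves by a median of 1.8 kcal/mol, the gap of a pair by a median of 0.3 kcal/mol, signs left aside; eight of ten gaps stay within 0.6 kcal/mol; among the 90 pairs with a called gap at M06-2X/def2-TZVP the order is the same at ωB97M-V/def2-TZVP for 80, the other way round for none and too close to call for 10; this pair is among those counted.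

If a further pair of this class is in question, take the gap at M06-2X/def2-TZVP as the estimate of the gap at ωB97M-V/def2-TZVP, usually to within 0.6 kcal/mol; a barrier by itself moves by 1.8 kcal/mol in the median, at least twice as far as a gap (0.3 kcal/mol); what is counted is what the change of level does to a pair's gap, not the error of either level.

With 0.3 kcal/mol, the move of this pair's gap lies within the allowance of 0.6 kcal/mol; and the order stands: the lower barrier is the cyanomethyl member's at M06-2X/def2-TZVP and at ωB97M-V/def2-TZVP.

How often such an estimate holds was counted on some computed cases of the class; for further cases it may hold less often.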